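`O=C(C(F)(F)F)[C:5]#[N+:9][S-:8].C1C[C:7](=[O:4])CCO1`

Which bonds have to be made and broken here, and what becomes of C5-C7, S8-O4, C5-N9 and C7-O4? Read the reaction as drawn: `O=C(C(F)(F)F)[C:5]#[N+:9][S-:8].C1C[C:7](=[O:4])CCO1>>O=C(C(F)(F)F)[C:5]1=[N:9][S:8][O:4][C:7]12CCOCC2`. As drawn, from left to right, this step is a 1,3-dipolar cycloaddition of a nitrile sulfide to a carbonyl group. This way round is one of two ways in which these two partners could add; calculation alone does not settle which way such partners take in an experiment. Start with the left-hand molecule, `O=C([C:5]#[N+:9][S-:8])C(F)(F)F`. Its chain runs from C5 through N9 to S8: C5 is triply bonded to N9, N9 carries a formal positive charge, and S8, at the end of the chain, carries a formal negative charge. What sits on C5? A trifluoroacetyl group, a carbonyl whose carbon also bears a trifluoromethyl group. The partner, `[O:4]=[C:7]1CCOCC1`, is a six-membered ring with one ether oxygen. Opposite that oxygen stands C7, the ring's carbonyl carbon, double-bonded to O4 and flanked by two methylene groups. Now the bonds. C5-C7 forms between the carbon end of the chain and the carbonyl carbon of the ring. S8-O4 forms between the sulfur end of the chain and the carbonyl oxygen. C7-O4 drops to a single bond. C5-N9 is a triple bond on the left and a double bond on the right, and the formal charges on N9 and S8 are gone. Does any bond break outright? As drawn, none does. What do you get? You get `O=C([C:5]1=[N:9][S:8][O:4][C:7]12CCOCC2)C(F)(F)F`, with a new five-membered ring of C5, N9, S8, O4 and C7. C7 is the atom shared by this ring and the six-membered ring, with single bonds to O4, C5 and the two methylene carbons. Barriers are heights above the separated molecules; all barriers rest on electronic energies from B3LYP-D3(BJ)/def2-SVP; the geometries are those optimised in the gas phase, and a solvent model enters by single-point energies on them. This step's barrier stands at 13.5 kcal/mol in the gas phase and at 16.0 kcal/mol in a conductor-like polarizable continuum model of acetonitrile: the change of medium shifts the barrier by +2.5 kcal/mol. Taking the 49 counted steps of the class together, the same change of medium shifts the barrier by +3.8 kcal/mol in the median, and by +2.1 kcal/mol to +5.4 kcal/mol in eight of ten; this step is not one of the counted; it lies within that span; this step carries the note above, and most steps with such a note were left out of such counts. If a further step of this class is in question, the barrier in the conductor-like model of acetonitrile is estimated as the one in the gas phase plus 3.8 kcal/mol; the margin that goes with the estimate is 1.7 kcal/mol (so far does the span reach from its median); the margin is as wide as the shift scatters in the class and says nothing of a model's accuracy. Taking this step as the case, 13.5 kcal/mol plus 3.8 kcal/mol is 17.3 kcal/mol; the calculation in the conductor-like model of acetonitrile gives 16.0 kcal/mol; the two lie 1.3 kcal/mol apart, inside the margin; without the 3.8 kcal/mol of the rule the gap is 2.5 kcal/mol.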